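In `C/[CH:8]=[N:3]/O` the carbon C8 carries a methyl group and one hydrogen and is drawn with a double bond to N3, which bears a hydroxyl group. In `N/[N:9]=[CH:2]\N` the carbon C2 carries an amino group and one hydrogen and is drawn with a double bond to N9, which bears a second amino group. Each reacting atom thus has a heteroatom substituent on it or next to it, apart from the methyl group on C8. The product `C[CH:8]1[N:9](N)[CH:2](N)[N:3]1O` joins the two molecules head to tail. The bond C8-N9 forms. The bond N3-C2 forms as well. The bond C8-N3 drops to a single bond, and C2-N9 drops to a single bond too. The product as drawn is a saturated ring in which carbon and nitrogen alternate, with all substituents kept on their original atoms. At the saddle point the reacting atoms C8, N9, C2 and N3 form a ring of four atoms.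

Two double bonds are given up and two single bonds are made within this one step. How high is the barrier for such a closure, and how does the number depend on the level at which it is evaluated? A convention is needed before any energy is quoted: the level is B3LYP-D3(BJ)/def2-SVP in the gas phase and the energies are given in electronic energy, unless something else is named; a barrier is counted from the separated molecules. The saddle point and the minima on both sides were optimised at B3LYP-D3(BJ)/def2-SVP, and every other level enters as a single point on those geometries.

For this step the calculation gives a barrier of 42.5 kcal/mol in electronic energy above the separated molecules at B3LYP-D3(BJ)/def2-SVP in the gas phase. The first single point comes to a barrier of 48.0 kcal/mol in electronic energy above the separated molecules at B3LYP/def2-SVP//B3LYP-D3(BJ)/def2-SVP in the gas phase. The next level in the series yields a barrier of 49.2 kcal/mol in electronic energy above the separated molecules at M06-2X/def2-TZVP//B3LYP-D3(BJ)/def2-SVP in the gas phase. The remaining level returns a barrier of 48.1 kcal/mol in electronic energy above the separated molecules at ωB97M-V/def2-TZVP//B3LYP-D3(BJ)/def2-SVP in the gas phase.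

What does each change of level amount to when set against the geometry's own level? For the dispersion correction, at B3LYP-D3(BJ)/def2-SVP, in electronic energy, the D3(BJ) dispersion term lowers the barrier, counted from the separated molecules, by 5.5 kcal/mol. For the second comparison, set against B3LYP-D3(BJ)/def2-SVP, M06-2X/def2-TZVP//B3LYP-D3(BJ)/def2-SVP raises the barrier, counted from the separated molecules, by 6.7 kcal/mol, both in electronic energy in the gas phase. For the third, set against B3LYP-D3(BJ)/def2-SVP, ωB97M-V/def2-TZVP//B3LYP-D3(BJ)/def2-SVP raises the barrier, counted from the separated molecules, by 5.6 kcal/mol, both in electronic energy in the gas phase.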